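`CC(=O)c1cc[c:1]([O:7]/[C:4](C(F)(F)F)=[N:3]/C)cc1`

C1-N3 has to be made and C1-O7 has to be broken in `CC(=O)c1cc[c:1]([O:7]/[C:4](C(F)(F)F)=[N:3]/C)cc1>>CC(=O)c1cc[c:1]([N:3](C)[C:4](C(F)(F)F)=[O:7])cc1`. The step drawn here, read from left to right, is a Chapman rearrangement. The reactant is an aryl imidate, neutral, with no formal charge on any atom. Its oxygen O7 links two carbons: C1, a carbon of a benzene ring that bears no hydrogen, and C4, the carbon of the imidate unit. C4 carries a trifluoromethyl group with its three fluorine atoms, and it has a double bond to N3, which in turn carries a methyl group. Para to C1 on the ring stands an acetyl group, whose ketone carbonyl is the only carbon-oxygen double bond in the molecule. The product is an amide and an isomer of the reactant, with the same molecular formula and likewise no formal charge. Its nitrogen N3 bears three carbons: the ring carbon C1, the methyl carbon and the carbonyl carbon C4. Its oxygen O7 has a single partner, C4. The aryl group is the migrating unit: C1 passes from O7 to N3, the two ends of the three-atom chain O7, C4, N3. In the same step, C4-N3 drops to a single bond and O7-C4 rises to a double bond. An aryl ether linkage on the left of the arrow gives way to an aryl-nitrogen linkage on the right. Electronic energies in the gas phase are used throughout; reaction energies are differences between the reactant and the product, each at its lowest located minimum; the geometries come from B3LYP-D3(BJ)/def2-SVP and stay the same at both levels. From B3LYP-D3(BJ)/def2-SVP to B3LYP-D3(BJ)/def2-TZVP this step's reaction energy goes from -20.7 kcal/mol to -20.0 kcal/mol: a shift of +0.7 kcal/mol. Among the 151 steps counted for this class, the shift has its median at +1.0 kcal/mol; +0.2 kcal/mol to +1.6 kcal/mol holds eight of ten; among those counted, this step lies inside that span. For a further step of this class, add 1.0 kcal/mol to the value at B3LYP-D3(BJ)/def2-SVP, and the result estimates its reaction energy at B3LYP-D3(BJ)/def2-TZVP, usually to within 0.8 kcal/mol, as far as that span reaches from the median; the margin is on the shift between the two levels alone, not on how accurate either level is. For this step the rule yields -20.7 kcal/mol plus 1.0 kcal/mol, that is -19.7 kcal/mol; the calculation at B3LYP-D3(BJ)/def2-TZVP has -20.0 kcal/mol, a gap of 0.3 kcal/mol, inside the margin.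

How often such an estimate holds was counted on some computed cases of the class; for further cases it may hold less often.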